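Student: How far can a forecast made from the structures alone get on this step, and how far off does it land?

Tutor: Begin with what the forecaster could see. It had the two sides of the reaction, the bonds that change, the level and the medium, and it had no number of the calculation: no energy, no length, no bond order. The step is `O=[CH:6][NH:1][CH2:3]CO>>O=[CH2:6].[H]/[N:1]=[CH:3]/CO`. Read it from the left. The reactant `O=[CH:6][NH:1][CH2:3]CO` carries a formyl group on N1, with C6 as the formyl carbon. N1 is also bonded to C3, and C3 bears H3 and the hydroxymethyl group. On the right stand `[CH2:6]=O`, which holds C6 and now H3, and `[H]/[N:1]=[CH:3]/CO`, which holds N1 and C3. So C6-H3 forms, C3-H3 breaks and N1-C6 breaks, and C3-N1 rises to a double bond. The reacting atoms H3, C3, N1 and C6 form a ring of four atoms at the transition state, and H3 has to cross that ring from C3 to C6.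

What should such a step cost? The forecaster reasoned that a four-centre shift of hydrogen would lack a good orbital phase match and would be intrinsically costly. The forecaster expected N1 to give up the stabilisation it lends the reactant as N1-C6 lengthened. The forecaster judged that the hydroxymethyl group on C3 and the oxygen on C6 would help too weakly to make up for the tight geometry. The forecaster expected the step as a whole to be endothermic. The forecaster judged the barrier from these costs, and it thought the saddle point should lie toward products. The forecaster pictured H3 past the middle of its crossing, with C3-H3 stretched and C6-H3 already forming. The forecaster concluded that the transition state would be late.

Now to the calculation. What follows is electronic energy at ωB97M-V/def2-TZVP on geometries from B3LYP-D3(BJ)/def2-SVP in the gas phase wherever nothing else is named, with each barrier counted from the minimum at the reactant end of the path. For the whole change the calculation gives a reaction energy of 34.9 kcal/mol in electronic energy between the minima at the two ends of the path at ωB97M-V/def2-TZVP//B3LYP-D3(BJ)/def2-SVP in the gas phase. How high is the pass between the two ends? On the geometries optimised at B3LYP-D3(BJ)/def2-SVP, the saddle point's and those of the minima on both sides, the barrier in electronic energy above the minimum at the reactant end of the path in the gas phase comes to 87.6 kcal/mol at B3LYP-D3(BJ)/def2-SVP, 89.8 kcal/mol at M06-2X/def2-TZVP and 88.7 kcal/mol at ωB97M-V/def2-TZVP. The blind forecast of 68.0 kcal/mol for the barrier in electronic energy above the minimum at the reactant end of the path at ωB97M-V/def2-TZVP//B3LYP-D3(BJ)/def2-SVP in the gas phase came out 20.7 kcal/mol too low.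

What does the saddle point look like? It has a single imaginary frequency of 1100i cm-1, and the path has a single stage. Consider the motion of the atoms in that mode. Of the stretching of the three forming and breaking bonds in the imaginary mode, C3-H3 makes up 59%; of the stretching of the three forming and breaking bonds in the imaginary mode, N1-C6 makes up 5%.

Now follow H3 away from C3. The path opens with C3-H3 measuring 1.10 Å at the reactant end of the path, and the saddle point has C3-H3 measuring 1.65 Å at the transition state. The forecast of 1.42 Å for C3-H3 came out 0.23 Å too short.

Then look at the partner that receives H3. The path ends with C6-H3 measuring 1.12 Å at the product end of the path, and the saddle point has C6-H3 measuring 1.29 Å at the transition state. The forecast of 1.38 Å for C6-H3 came out 0.09 Å too long, which counts as a hit. Set the two distances to H3 side by side: C3-H3 at the transition state, 1.65 Å, is longer than C6-H3, 1.29 Å.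

The remaining bond that breaks is N1-C6. Here the reactant end has N1-C6 measuring 1.36 Å at the reactant end of the path, and the saddle point has N1-C6 measuring 1.71 Å at the transition state.

The next questions concern charge and bond order. Charges are IAO charges and bond orders are Wiberg bond orders in the IAO basis, at B3LYP-D3(BJ)/def2-SVP. Start from the atom in transit: the calculation pairs 0.15 e on H3 at the reactant end of the path with 0.03 e on H3 at the transition state. Its old partner has the pair -0.15 e on C3 at the reactant end of the path and 0.07 e on C3 at the transition state. Its new partner has the pair 0.30 e on C6 at the reactant end of the path and 0.21 e on C6 at the transition state. The nitrogen in the ring has the pair -0.33 e on N1 at the reactant end of the path and -0.44 e on N1 at the transition state.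

The bonds that break show a C3-H3 bond order of 0.24 and an N1-C6 bond order of 0.62. The bond that forms shows a C6-H3 bond order of 0.59, and the bond between the two atoms of the new imine unit shows a C3-N1 bond order of 1.30.

Now place those orders on the scale that runs from one end of the path to the other. There, C6-H3 stands at 64% of its change in bond order, and C3-H3 stands at 74% of its change in bond order. For the remaining bond, N1-C6 stands at 50% of its change in bond order, and at the transition state, N1-C6 is less advanced than C3-H3. Across the set, the three forming and breaking bonds have made 63% of their change in bond order on average at the transition state, with a synchronicity of 0.90 at the transition state. Where, then, does the saddle point lie along the path? The blind forecast that the transition state would be late holds: this is a late transition state.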